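`Fc1ccc(C[C:3]#[CH:7])cc1.C[S:8][OH:2]`

Where does H2 stand at the transition state of the step on our board, `Fc1ccc(C[C:3]#[CH:7])cc1.C[S:8][OH:2]>>C[S@:8](/[CH:7]=[CH:3]/Cc1ccc(F)cc1)=[O:2]`? The step drawn here, read from left to right, is a syn addition of a sulfenic acid to an alkyne over five centres, giving the vinyl sulfoxide. Partner A is `[CH:7]#[C:3]Cc1ccc(F)cc1`, which bears C3 and C7, and partner B is `C[S:8][OH:2]`, which bears H2, O2 and S8.

Let us read the drawing. C7 is the terminal carbon of the triple bond and carries its own hydrogen. C3 is the inner carbon, and a methylene group joins it to the fluorinated benzene ring. S8 carries a methyl group and O2, and O2 carries H2. In the product, S8 is bonded to C7, the former H2 is bonded to C3, and O2 stays on S8. Two bonds form, C3-H2 and C7-S8, and one breaks, O2-H2. Three questions wait on the board. Do these changes run through a single stage? How far has each bond come at the saddle point? Which partner hands electrons to which?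

We start with the geometry. The charges are IAO charges and the bond orders are of Wiberg's kind, in the IAO basis, at B3LYP-D3(BJ)/def2-SVP. The optimised saddle point has 1.45 Å for C3-H2 and 2.35 Å for C7-S8 and 1.16 Å for O2-H2 at the transition state. It carries a single imaginary frequency of 911i cm-1. The ends of the path frame these distances: an O2-H2 distance of 0.98 Å at the reactant end of the path, a C3-H2 distance of 1.10 Å at the product end of the path and a C7-S8 distance of 1.81 Å.

Now H2 itself. At the transition state, O2-H2 and C3-H2 are about equally far along, and along the path O2-H2 and C3-H2 change together. Counted in bond order, C3-H2 has covered 37% of the way to its product bond order at the transition state and O2-H2 has covered 38% of the way to its product bond order. On the sulfur side, C7-S8 has covered 46% of the way to its product bond order. The three forming and breaking bonds have made 40% of their change in bond order on average, and the transition state is central. The path has a single stage. What moves in the imaginary mode? C3-H2 makes up 55% of the stretching of the three forming and breaking bonds in the imaginary mode, O2-H2 makes up 44% of the stretching of the three forming and breaking bonds in the imaginary mode and C7-S8 makes up 1% of the stretching of the three forming and breaking bonds in the imaginary mode.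

Next, the electrons. Which pair of frontier orbitals lies closer in energy? The gap from the HOMO of partner A to the LUMO of partner B at B3LYP-D3(BJ)/def2-SVP, 6.7 eV, is larger than the gap from the HOMO of partner B to the LUMO of partner A at B3LYP-D3(BJ)/def2-SVP, 5.4 eV. And the atoms themselves? On S8 the calculation has a charge of 0.32 e on S8 at the reactant end of the path and a charge of 0.63 e on S8 at the transition state. On C3 it has a charge of -0.02 e on C3 at the reactant end of the path and a charge of -0.17 e on C3 at the transition state.

Now we ask how high the step is. The level is ωB97M-V/def2-TZVP//B3LYP-D3(BJ)/def2-SVP in the gas phase and the energies are given in electronic energy, unless something else is named; a barrier is counted from the separated molecules. The calculation gives a barrier of 15.6 kcal/mol above the separated molecules, in electronic energy at ωB97M-V/def2-TZVP//B3LYP-D3(BJ)/def2-SVP in the gas phase. What does it cost to bend each partner into shape, and what comes back from their contact? The 18.7 kcal/mol of electronic energy to distort partner A, the 18.9 kcal/mol of electronic energy to distort partner B and the electronic interaction energy of -28.8 kcal/mol between them add up to the barrier of 8.8 kcal/mol in electronic energy above the separated molecules at B3LYP-D3(BJ)/def2-SVP in the gas phase. Where does the step end? It ends with a reaction energy between the separate, relaxed molecules of the two sides, in electronic energy at ωB97M-V/def2-TZVP//B3LYP-D3(BJ)/def2-SVP in the gas phase that comes to -32.5 kcal/mol.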